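The question is which bonds change in `C[C:3](C#N)=[N+:5]=[N-:9].C/[N:2]=[CH:1]/CC(F)(F)F>>C[C@@:3]1(C#N)[N:5]=[N:9][N:2](C)[C@H:1]1CC(F)(F)F`, and how high the barrier of that change stands.

C3, the carbon of the diazo unit, bears a methyl group and a cyano group, and it is doubly bonded to N5, which in turn is doubly bonded to the end nitrogen N9. N5 carries the formal positive charge and N9 the formal negative charge. C1, the imine carbon, bears one hydrogen and a methylene group, and that methylene group carries a trifluoromethyl group. N2, the imine nitrogen, bears a methyl group and is doubly bonded to C1.

The step drawn here, read from left to right, is a 1,3-dipolar cycloaddition of a diazo compound to an imine.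

The diazo compound supplies three atoms to the step, C3, N5 and N9, and the imine supplies two, C1 and N2. Two bonds form, each between the two molecules: C3-C1 joins the two carbons, and N9-N2 joins the end nitrogen of the diazo unit to the imine nitrogen. C3-N5 drops to a single bond, and C1-N2 drops to a single bond. N5-N9 is drawn as a double bond on both sides of the arrow. At the saddle point the reacting atoms form a ring of five atoms.

The product is a five-membered ring of two carbons and three nitrogens, with N5, N9 and N2 in a row, and it carries no formal charge. C3 now bears four groups, its methyl and cyano groups among them, and C1 keeps its hydrogen and its side chain; both are stereocentres as drawn. N2 keeps its methyl group. The product holds every atom of both molecules.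

Both barriers count from the separated molecules, at B3LYP-D3(BJ)/def2-SVP, with geometries and harmonic frequencies of that level, as ideal gases at 298.15 K and 1 atm each; in this class two molecules meet at the saddle point.

From electronic to Gibbs free energy a barrier adds three changes: zero-point energy, thermal enthalpy, and entropy times minus the temperature.

In electronic energy 19.5 kcal/mol, in free energy 34.5 kcal/mol: this reaction's correction comes to +15.0 kcal/mol.

The entropy term alone comes to +14.5 kcal/mol: at the saddle point two molecules move as one unit, and free motion has turned into vibration.

54 reactions of the class are counted: their median correction is +14.7 kcal/mol, and four of five run from +13.8 kcal/mol to +15.8 kcal/mol; here it lies inside that range.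

Among these reactions a correction of +14.7 kcal/mol brought the electronic barrier to the one in free energy, within a margin of 1.1 kcal/mol, in at least four cases in five.

Here: 19.5 kcal/mol plus 14.7 kcal/mol makes 34.2 kcal/mol, against 34.5 kcal/mol computed: 0.3 kcal/mol apart, inside the margin.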